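What could the forecaster see, and what not? It could see the two structures and the bonds that change, and it could see no number of the calculation. The step as drawn is `Clc1ccc(/[CH:7]=[S+:4]/[O-:9])cc1.COC[C:3]#[CH:5]>>COC[C:3]1=[CH:5][C@@H:7](c2ccc(Cl)cc2)[S:4][O:9]1`.

The step drawn here, read from left to right, is a 1,3-dipolar cycloaddition of a sulfine (a thiocarbonyl oxide) to an alkyne.

Partner A is `[O-:9]/[S+:4]=[CH:7]/c1ccc(Cl)cc1`, which bears S4, C7 and O9, and partner B is `[CH:5]#[C:3]COC`, which bears C3 and C5. In partner A, C7 carries a para-chlorophenyl group and is double-bonded to S4, and S4 carries O9. The formal charges are plus on S4 and minus on O9. In partner B, C5 is the terminal carbon of the triple bond, and C3 bears the methoxymethyl group. C7-C5 and O9-C3 are the two bonds that form, and they close a ring of five atoms. C7-S4 drops to a single bond, and C5-C3 drops from a triple to a double bond.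

What should the two new bonds look like at the transition state? The forecaster reasoned that C7 would be the nucleophilic end of the dipole. It reasoned that O9 would be the less polarizable end. The forecaster concluded that the carbon-carbon distance would be clearly shorter than the carbon-oxygen distance.

How high should the barrier be, and where should the transition state lie? The forecaster reasoned that an alkyne would be a poorer cycloaddition partner than an alkene because its pi system would be stiffer and the product ring would have to take up a double bond. The barrier should stand above that of an alkene with the same dipole. The forecaster assumed that neither partner would be strongly activated, and it judged that the transition state should be central.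

What kind of path does the calculation trace? The path runs in one stage.

How long are the new bonds at the saddle point? The optimised structure has C7-C5 measuring 2.15 Å at the transition state. The forecast of 2.20 Å for C7-C5 came out 0.05 Å too long, which counts as a hit. The other new bond comes with O9-C3 measuring 2.20 Å. The forecast of 2.45 Å for O9-C3 came out 0.25 Å too long. The product end of the path then brings C7-C5 measuring 1.51 Å at the product end of the path and O9-C3 measuring 1.36 Å.

How far have the bonds changed by then? The bond orders are of Wiberg's kind, in the IAO basis and the charges are IAO charges, at B3LYP-D3(BJ)/def2-SVP. The forming bonds appear as C7-C5 with a bond order of 0.37 at the transition state and O9-C3 with a bond order of 0.27. Within the partners, the computed values are C7-S4 with a bond order of 1.27, C5-C3 with a bond order of 2.47 and O9-S4 with a bond order of 1.15. C7-C5 has made 36% of its change in bond order, and O9-C3 has made 25% of its change in bond order. The two forming bonds have made 30% of their change in bond order on average. The blind forecast that the transition state would be central does not hold: the transition state is early.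

What do the frontier orbitals and the charges show? Partner A has the HOMO of partner A at -6.3 eV at B3LYP-D3(BJ)/def2-SVP and the LUMO of partner A at -2.8 eV at B3LYP-D3(BJ)/def2-SVP. Partner B has the HOMO of partner B at -7.4 eV at B3LYP-D3(BJ)/def2-SVP and the LUMO of partner B at 0.6 eV at B3LYP-D3(BJ)/def2-SVP. Across the pair, the gap from the HOMO of partner A to the LUMO of partner B at B3LYP-D3(BJ)/def2-SVP, 6.8 eV, is larger than the gap from the HOMO of partner B to the LUMO of partner A at B3LYP-D3(BJ)/def2-SVP, 4.6 eV. At the saddle point, partner B has given up 0.06 e of charge at the transition state, and partner A has taken up 0.06 e of charge at the transition state.

What does the step cost, and what does it return? Energies are given in electronic energy at ωB97M-V/def2-TZVP//B3LYP-D3(BJ)/def2-SVP in the gas phase, unless something else is named, and a barrier is counted from the separated molecules. The whole step comes with a reaction energy of -54.7 kcal/mol in electronic energy between the separate, relaxed molecules of the two sides at ωB97M-V/def2-TZVP//B3LYP-D3(BJ)/def2-SVP in the gas phase. For the shape each partner must reach, the electronic distortion energy of partner B at B3LYP-D3(BJ)/def2-SVP in the gas phase, 8.6 kcal/mol, is smaller than that of partner A, 11.0 kcal/mol. The 11.0 kcal/mol of electronic energy to distort partner A, the 8.6 kcal/mol of electronic energy to distort partner B and the electronic interaction energy of -12.0 kcal/mol between them add up to the barrier of 7.6 kcal/mol in electronic energy above the separated molecules at B3LYP-D3(BJ)/def2-SVP in the gas phase. The calculation's barrier for the step is a 16.6 kcal/mol barrier in electronic energy above the separated molecules at ωB97M-V/def2-TZVP//B3LYP-D3(BJ)/def2-SVP in the gas phase. The blind forecast of 22.0 kcal/mol for the barrier in electronic energy above the separated molecules at ωB97M-V/def2-TZVP//B3LYP-D3(BJ)/def2-SVP in the gas phase came out 5.4 kcal/mol too high.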